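Groups at the reacting atoms, straight off the drawing: `O=[C:8]1[CH2:6][C:4](c2ccccc2)=[C:1](C(F)(F)F)[CH2:3][O:7]1>>O=[C:8]=[O:7].FC(F)(F)[C:1]([C:4](c1ccccc1)=[CH2:6])=[CH2:3]`. The step drawn here, read from left to right, is a retro-hetero-Diels-Alder loss of carbon dioxide from a 3,6-dihydro-2-pyranone to a diene.

Notes for later, starting with the substituents. C4 carries a phenyl group and C1 a trifluoromethyl group, and these two carbons share the one carbon-carbon double bond of the reactant. C3 and C6 are methylene carbons, each with two hydrogens: C3 sits between C1 and the ring oxygen O7, and C6 sits between C4 and the carbonyl carbon C8. C8 bears the carbonyl oxygen and is also bonded to O7. The reactant is a six-membered ring of five carbons and one oxygen, and its atoms run C8, C6, C4, C1, C3, O7.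

Two bonds break: C6-C8 and C3-O7. Those two breaks cut the ring into two pieces, one holding C8 and its two oxygens, the other holding the four remaining ring carbons. In the small piece, O7-C8 rises to a double bond, giving carbon dioxide, with C8 as its central atom. In the large piece, C6-C4 rises to a double bond, C1-C3 rises to a double bond, and C4-C1 drops to a single bond. The diene's chain runs C3, C1, C4, C6, with C3 and C6 as its terminal carbons and C1 and C4 as its inner carbons.

A barrier is counted from the reactant at its lowest located minimum; a solvent model enters by single points alone, on the geometries optimised in the gas phase; the level is B3LYP-D3(BJ)/def2-SVP throughout, and the kind of energy is electronic. This step's barrier stands at 38.0 kcal/mol in the gas phase and at 37.4 kcal/mol in a conductor-like polarizable continuum model of toluene: a change of -0.6 kcal/mol. Taking the 493 counted steps of the class together, eight of ten shifts lie from -2.2 kcal/mol to -0.4 kcal/mol, around a median of -1.2 kcal/mol; this step, itself counted, lies within that span. When a further step of the class is taken up, the barrier in the gas phase less 1.2 kcal/mol serves as the estimate of the one in the conductor-like model of toluene; the margin on that is 1.0 kcal/mol, the span's greatest distance from the median; such a margin leaves the continuum model's own error aside; at 1.0 kcal/mol the margin is over half of the median's 1.2 kcal/mol: the rule says which way the barrier shifts rather than how far. On the present step 38.0 kcal/mol less 1.2 kcal/mol comes out at 36.8 kcal/mol, and the calculation in the conductor-like model of toluene has 37.4 kcal/mol; the gap, 0.6 kcal/mol, lies inside the margin; the barrier in the gas phase, left as it is, lies just as far from the value computed in the conductor-like model of toluene, 0.6 kcal/mol.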